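`N#Cc1cccc(-c2ccc[c:9](-[c:2]3[n:4][o:5][c:6](=O)[o:1]3)c2)c1`

Which number is the barrier of this step, when one saddle point can be quoted in so many ways?

Start with the drawing. C2 sits in a five-membered ring between N4 and O1, and it carries the aryl carbon C9. O5 stands next to N4, and C6 lies between O5 and O1 and bears the carbonyl oxygen of the ring. The aryl ring of C9 carries a second aryl ring, and that one holds a cyano group. The step as drawn is `N#Cc1cccc(-c2ccc[c:9](-[c:2]3[n:4][o:5][c:6](=O)[o:1]3)c2)c1>>N#Cc1cccc(-c2ccc[c:9]([N:4]=[C:2]=[O:1])c2)c1.O=[C:6]=[O:5]`. Reading across, C9-N4 forms, and C9-C2, N4-O5 and C6-O1 break.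

The step drawn here, read from left to right, is a loss of carbon dioxide from a dioxazolone to an isocyanate (the Lossen type).

From the structures one would expect the weak nitrogen-oxygen bond to be the trigger. The forecaster reasoned that the cost should lie in stretching that bond and starting the aryl shift. The forecaster thought that bridging by the aryl pi system would ease the shift. The forecaster judged that the cyano group would have a small effect through two rings. For the reaction energy, the forecaster reasoned that the new double bonds should pay for giving up the ring and its weak nitrogen-oxygen single bond.

To put a number on the climb, we need a convention: barriers are counted from the reactant at its lowest located minimum; unless something else is named they are given in electronic energy, in the gas phase, at ωB97M-V/def2-TZVP//B3LYP-D3(BJ)/def2-SVP. The calculation gives a 45.0 kcal/mol barrier in electronic energy above the reactant at its lowest located minimum at ωB97M-V/def2-TZVP//B3LYP-D3(BJ)/def2-SVP in the gas phase.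

The blind forecast of 33.0 kcal/mol for the barrier in electronic energy above the reactant at its lowest located minimum at ωB97M-V/def2-TZVP//B3LYP-D3(BJ)/def2-SVP in the gas phase came out 12.0 kcal/mol too low.

Now go from that bare electronic energy through the other kinds. Zero-point energy is the energy that every vibration keeps in its lowest state. With that term included, the step shows a 41.8 kcal/mol barrier in electronic energy with zero-point energy above the reactant at its lowest located minimum at ωB97M-V/def2-TZVP//B3LYP-D3(BJ)/def2-SVP in the gas phase. Next comes a 42.6 kcal/mol barrier in enthalpy above the reactant at its lowest located minimum at ωB97M-V/def2-TZVP//B3LYP-D3(BJ)/def2-SVP in the gas phase. The step then has a 40.0 kcal/mol barrier in free energy (harmonic, 1 atm) above the reactant at its lowest located minimum at ωB97M-V/def2-TZVP//B3LYP-D3(BJ)/def2-SVP in the gas phase. Treating the low modes differently gives a 40.7 kcal/mol barrier in free energy (low modes after Grimme, 1 atm) above the reactant at its lowest located minimum at ωB97M-V/def2-TZVP//B3LYP-D3(BJ)/def2-SVP in the gas phase. Changing the standard state gives a 40.0 kcal/mol barrier in free energy (harmonic, 1 M) above the reactant at its lowest located minimum at ωB97M-V/def2-TZVP//B3LYP-D3(BJ)/def2-SVP in the gas phase and a 40.7 kcal/mol barrier in free energy (low modes after Grimme, 1 M) above the reactant at its lowest located minimum at ωB97M-V/def2-TZVP//B3LYP-D3(BJ)/def2-SVP in the gas phase.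

Now keep the geometries and change the method. The barrier in electronic energy above the reactant at its lowest located minimum in the gas phase, always with the saddle point and the minima on both sides as optimised at B3LYP-D3(BJ)/def2-SVP, comes to 42.4 kcal/mol at B3LYP-D3(BJ)/def2-SVP, 52.8 kcal/mol at M06-2X/6-31G(d), 49.8 kcal/mol at M06-2X/def2-TZVP, 49.4 kcal/mol at ωB97X-D/def2-SVP and 45.0 kcal/mol at ωB97M-V/def2-TZVP.

Each of the other methods can also be set beside the level that made the geometries. In electronic energy in the gas phase, the change from B3LYP-D3(BJ)/def2-SVP to M06-2X/6-31G(d)//B3LYP-D3(BJ)/def2-SVP raises the barrier, counted from the reactant at its lowest located minimum, by 10.4 kcal/mol. Likewise, in electronic energy in the gas phase, the change from B3LYP-D3(BJ)/def2-SVP to M06-2X/def2-TZVP//B3LYP-D3(BJ)/def2-SVP raises the barrier, counted from the reactant at its lowest located minimum, by 7.4 kcal/mol. In the same way, in electronic energy in the gas phase, the change from B3LYP-D3(BJ)/def2-SVP to ωB97X-D/def2-SVP//B3LYP-D3(BJ)/def2-SVP raises the barrier, counted from the reactant at its lowest located minimum, by 7.0 kcal/mol.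

Last comes where the step leads. The path ends with a reaction energy of -41.0 kcal/mol in electronic energy between the minima at the two ends of the path at ωB97M-V/def2-TZVP//B3LYP-D3(BJ)/def2-SVP in the gas phase. The same path has a reaction energy of -46.1 kcal/mol in electronic energy between the minima at the two ends of the path at B3LYP-D3(BJ)/def2-SVP in the gas phase. The step shows a reaction energy of -38.3 kcal/mol in electronic energy between the separate, relaxed molecules of the two sides at ωB97M-V/def2-TZVP//B3LYP-D3(BJ)/def2-SVP in the gas phase.

The blind forecast of -46.0 kcal/mol for the reaction energy in electronic energy between the separate, relaxed molecules of the two sides at ωB97M-V/def2-TZVP//B3LYP-D3(BJ)/def2-SVP in the gas phase came out 7.7 kcal/mol too low.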